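Look at what sits around the reacting carbons in `CC[C:5](=[O:4])[C:2](COC)([O-:6])[CH2:3]OC>>CC[C@@:5]([O-:4])([C:2](COC)=[O:6])[CH2:3]OC`. On the left, C2 has four neighbours: the alkoxide oxygen O6, the carbonyl carbon C5 and two methoxymethyl groups. One of those groups is attached through C3, a methylene carbon with a methoxy group on it. The other carries no label and stays on C2 on both sides of the arrow. C5 is a ketone carbon, with O4 double-bonded to it and an ethyl group as its third neighbour. The negative charge stands on O6 on the left and on O4 on the right.

On the right, C3 sits on C5, and its methoxy group has travelled with it. C5 now bears four different groups: O4, the ethyl group, the methoxymethyl group through C3, and C2. It is a stereocentre, drawn with one definite configuration. C2 is now a ketone carbon, with O6 double-bonded to it and its other methoxymethyl group still in place. Reading the two sides against each other, C3-C5 forms and C2-C3 breaks. O6-C2 rises to a double bond and C5-O4 drops to a single bond.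

The step drawn here, read from left to right, is an alpha-ketol rearrangement of an alkoxide, a carbon group passing from the carbinol carbon to the carbonyl carbon.

What the drawing leaves open is the energy of this shift and the place of the highest point on the way. For the numbers, energies are given in electronic energy at B3LYP-D3(BJ)/ma-def2-SVP (with p functions on hydrogen) in a conductor-like polarizable continuum model of water and a barrier is counted from the minimum at the reactant end of the path, unless something else is named; the geometries were optimised in that medium too. For the bonds, the bond orders are of Wiberg's kind, in the IAO basis. The path runs in one stage.

The atom to watch is C3, the carbon that changes partners, with C5 on one side and C2 on the other. 1% of the way along the stretch of the path in which the bonds change, the electronic energy at B3LYP-D3(BJ)/ma-def2-SVP (with p functions on hydrogen) in a conductor-like polarizable continuum model of water lies 5.2 kcal/mol above the minimum at the reactant end of the path; C3-C5 measures 2.34 Å (bond order 0.04), C2-C3 measures 1.64 Å (0.84).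

Where does the highest point of this path lie? The transition state is reached at 53% of the stretch of the path in which the bonds change.

How far have the bond changes come at that point? Judged by how far the bond changes have come at the transition state, 49% on average (under 40% early, over 60% late), the transition state is central; the per cent of the stretch says where it lies on the way, which is another measure.

How high does the energy stand at the transition state? The climb comes out as a barrier of 16.4 kcal/mol at B3LYP-D3(BJ)/ma-def2-SVP (with p functions on hydrogen) in a conductor-like polarizable continuum model of water, in electronic energy, above the minimum at the reactant end of the path. Beside it stands a barrier of 20.7 kcal/mol at ωB97M-V/def2-TZVP//B3LYP-D3(BJ)/ma-def2-SVP (with p functions on hydrogen) in a conductor-like polarizable continuum model of water, in electronic energy, above the minimum at the reactant end of the path.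

Now back to C3 and its two neighbours, C5 and C2. 75% of the way along the stretch of the path in which the bonds change, the electronic energy at B3LYP-D3(BJ)/ma-def2-SVP (with p functions on hydrogen) in a conductor-like polarizable continuum model of water lies 13.3 kcal/mol above the minimum at the reactant end of the path; C3-C5 measures 1.94 Å (bond order 0.57), C2-C3 measures 2.34 Å (0.14).

From the point at 75% of that stretch the energy has 15.0 kcal/mol yet to fall to the minimum at the product end of the path. The step carries a -1.7 kcal/mol reaction energy at B3LYP-D3(BJ)/ma-def2-SVP (with p functions on hydrogen) in a conductor-like polarizable continuum model of water, in electronic energy, between the minima at the two ends of the path.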